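What did the forecaster have to work with? Only the drawn structures, the list of changing bonds, the level and the medium. No number of the calculation. I want to stand in the same place for a moment.

The reactant is `C[O:6][CH2:1][CH2:7][CH3:8]`. The products are `[CH2:1]=[CH2:7]` and `C[O:6][CH3:8]`. I read the bonds off the drawing. C8-O6 forms. C7-C8 breaks. C1-O6 breaks. C1-C7 rises to a double bond. The reacting atoms C1, C7, C8 and O6 make a ring of four atoms at the saddle point. A methyl group changes its partner from carbon to oxygen, and ethylene is set loose.

Now the forecaster's reasoning, step by step. The forecaster reasoned that an exchange of two sigma bonds across a four-membered ring gets no help from orbital symmetry. The barrier should therefore be very high. The forecaster argued that a methyl carbon is a poor bridging group, since it would have to bind two partners with a single orbital. It reasoned that this would leave C7-C8 long at the transition state. The forecaster thought that the lone pairs on oxygen could begin to bond to C8 and that the polar C1-O6 bond would break heterolytically. C1-O6 was expected to be stretched a good deal, with C7-C8 expected to be longer than it. The forecaster pictured a transition state that would be central.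

I commit to that picture and turn to the geometry. At the saddle point the calculation gives C8-O6 at 1.94 Å and C7-C8 at 2.52 Å and C1-O6 at 1.62 Å at the transition state.

Next I ask how far the bonds have changed. One convention comes with that: charges are IAO charges and bond orders are Wiberg bond orders in the IAO basis, at B3LYP-D3(BJ)/def2-SVP on the data set's geometries. The calculation gives C7-C8 with a bond order of 0.46 at the transition state and C1-O6 with a bond order of 0.66. On how far each has come: C7-C8 has made 55% of its change in bond order, and C1-O6 has made 32% of its change in bond order. For the new bond, C8-O6 has made 46% of its change in bond order. For the carbon-carbon bond of the ethylene unit the calculation gives C1-C7 with a bond order of 1.30. Over the whole ring, the three forming and breaking bonds have made 44% of their change in bond order on average.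

Now I need energies. A word on convention: what follows is electronic energy at B3LYP-D3/TZVP in the gas phase wherever nothing else is named, with each barrier counted from the reactant as the data set optimised it on its own. The saddle point and the energies, at B3LYP-D3/TZVP, come from the RGD1 data set, which assigned the saddle point to this reaction with a trained classifier and reports no path followed from it at a DFT level; ours, on the data set's geometries, are the bond orders and charges, at B3LYP-D3(BJ)/def2-SVP. For the forward direction the calculation gives a barrier of 103.5 kcal/mol in electronic energy at B3LYP-D3/TZVP in the gas phase (above the reactant as the data set optimised it on its own). Between the two sides the calculation gives a reaction energy in electronic energy at B3LYP-D3/TZVP in the gas phase (between the molecules of the two sides, each as the data set optimised it on its own) that comes to 26.7 kcal/mol. For the way back the calculation gives a reverse barrier of 76.9 kcal/mol in electronic energy at B3LYP-D3/TZVP in the gas phase (above the separate products, each as the data set optimised it on its own).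

Now the verdicts, one item at a time. On the look of the saddle point: the blind forecast that the transition state would be central holds: the transition state is central. On the carbon-carbon bond that breaks: the blind forecast of 2.25 Å for C7-C8 at the transition state is 0.27 Å shorter than the calculated value. On the carbon-oxygen bond that breaks: the forecast of 2.05 Å for C1-O6 is 0.43 Å longer than the calculated value. On the height of the climb: the blind forecast of 82.0 kcal/mol for the barrier in electronic energy at B3LYP-D3/TZVP in the gas phase (above the reactant as the data set optimised it on its own) lies 21.5 kcal/mol under the calculated value.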